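How close can a forecast from the bare structures come to the calculated barrier and transition state?

The forecaster could see the structures, the bonds that change, the level, the medium and what was asked, and it could see no number of the calculation. Here is what lay in front of it: `FC(F)(F)[C:1]#[CH:8].C[B:6](C)[Cl:3]>>C[B:6](C)/[C:1](C(F)(F)F)=[CH:8]\[Cl:3]`. The step drawn here, read from left to right, is a haloboration of an alkyne, boron and the halogen adding to one side over four centres. Partner A is `[CH:8]#[C:1]C(F)(F)F`, which bears C1 and C8, and partner B is `C[B:6](C)[Cl:3]`, which bears Cl3 and B6. In partner A a triple bond joins C1 and C8, C1 carries the trifluoromethyl group, and C8 is the terminal carbon with its hydrogen. In partner B, B6 carries two methyl groups and Cl3. Reading across the arrow, C1-B6 and C8-Cl3 form, B6-Cl3 breaks, and C1-C8 drops to a double bond.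

Now follow the forecaster's thinking one step at a time. The forecaster reasoned that the trifluoromethyl group on C1 would pull electron density out of the triple bond. The forecaster reasoned that this pull would weaken the donation from the pi system into the empty orbital on boron. The forecaster judged that the alkyne would be a poor donor and that bringing two molecules together would add a cost of its own. The forecaster inferred its figure for the barrier from these costs. The forecaster expected B6-Cl3 to be stretched beyond its resting length and still unbroken at the saddle point. The forecaster expected C1-B6 to be partly made and still longer than in the product. The forecaster reasoned that both partial bonds would have come about equally far, and it concluded that the transition state would be central.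

Now to the optimised structures, bond by bond. Boron holds its chlorine with B6-Cl3 measuring 1.79 Å at the reactant end of the path, and the saddle point has B6-Cl3 measuring 1.98 Å at the transition state. The forecast of 2.15 Å for B6-Cl3 is 0.17 Å longer than the calculated value.

Turn next to the bond between boron and the carbon bearing the trifluoromethyl group. The product has C1-B6 measuring 1.59 Å at the product end of the path, and the saddle point on the way there has C1-B6 measuring 1.81 Å at the transition state. Concerning this bond, the forecast of 1.95 Å for C1-B6 is 0.14 Å longer than the calculated value and counts as a hit. One bond remains, the one from chlorine to the terminal carbon. The saddle point has C8-Cl3 measuring 2.46 Å, and the product has C8-Cl3 measuring 1.74 Å at the product end of the path.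

How far has each bond come? Here the bond orders are of Wiberg's kind, in the IAO basis and the charges are IAO charges, at B3LYP-D3(BJ)/def2-SVP. The saddle point carries a bond order of 0.50 for C1-B6 at the transition state, a bond order of 0.22 for C8-Cl3 and a bond order of 0.76 for B6-Cl3. Beside these stands a bond order of 2.28 for C1-C8. The path runs in one stage, and along the path C8-Cl3 and B6-Cl3 change together. Measured between the two ends of the path, C1-B6 has covered 53% of the way to its product bond order at the transition state, and C8-Cl3 has covered 21% of the way to its product bond order. B6-Cl3 has covered 36% of the way to its product bond order. On average the three forming and breaking bonds stand at 37% of their change in bond order. The blind forecast that the transition state would be central does not hold: the saddle point is early.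

Look also at the separate molecules. Partner A has the HOMO of partner A at -8.9 eV at B3LYP-D3(BJ)/def2-SVP and the LUMO of partner A at -0.3 eV at B3LYP-D3(BJ)/def2-SVP. Partner B has the HOMO of partner B at -7.8 eV at B3LYP-D3(BJ)/def2-SVP and the LUMO of partner B at -0.7 eV at B3LYP-D3(BJ)/def2-SVP. Set against each other, the gap from the HOMO of partner A to the LUMO of partner B at B3LYP-D3(BJ)/def2-SVP, 8.2 eV, is larger than the gap from the HOMO of partner B to the LUMO of partner A at B3LYP-D3(BJ)/def2-SVP, 7.5 eV.

Then follow the electrons along the path. At the saddle point, partner A has given up 0.19 e of charge at the transition state, and partner B has taken up 0.19 e of charge at the transition state. The reactant end has a charge of -0.12 e on Cl3 at the reactant end of the path, and the saddle point has a charge of -0.22 e on Cl3 at the transition state. The reactant end has a charge of 0.30 e on B6 at the reactant end of the path, and the saddle point has a charge of 0.23 e on B6 at the transition state.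

That leaves the energies, and one convention covers them: the level is ωB97M-V/def2-TZVP//B3LYP-D3(BJ)/def2-SVP in the gas phase and the energies are given in free energy (low modes after Grimme, 1 M), unless something else is named; a barrier is counted from the separated molecules. The step as a whole comes with a -6.0 kcal/mol reaction energy in free energy (low modes after Grimme, 1 M) between the separate, relaxed molecules of the two sides at ωB97M-V/def2-TZVP//B3LYP-D3(BJ)/def2-SVP in the gas phase. Now for the climb itself. Keeping the structures of the saddle point and of the minima on both sides as B3LYP-D3(BJ)/def2-SVP gave them, the barrier in free energy (low modes after Grimme, 1 M) above the separated molecules in the gas phase is 27.7 kcal/mol at B3LYP-D3(BJ)/def2-SVP, 26.9 kcal/mol at B3LYP-D3(BJ)/6-31G(d), 32.8 kcal/mol at M06-2X/def2-TZVP, 33.5 kcal/mol at ωB97X-D/def2-TZVP and 31.4 kcal/mol at ωB97M-V/def2-TZVP. The blind forecast of 33.0 kcal/mol for the barrier in free energy (low modes after Grimme, 1 M) above the separated molecules at ωB97M-V/def2-TZVP//B3LYP-D3(BJ)/def2-SVP in the gas phase lies 1.6 kcal/mol over the calculated value and counts as a hit.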